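Let's start with what you can see in the drawings, before any energy comes into it. In `Clc1ccc(/[CH:8]=[S+:6]/[O-:5])cc1.CS[C:2]#[CH:4]>>CS[C:2]1=[CH:4][O:5][S:6][C@H:8]1c1ccc(Cl)cc1` the partner `[O-:5]/[S+:6]=[CH:8]/c1ccc(Cl)cc1` carries a chlorophenyl ring on C8, and O5 sits on S6. The other partner has a triple bond between C2 and C4. C4 carries a hydrogen, and C2 carries the group we vary: methylthio in `[CH:4]#[C:2]SC`, bromo in `[CH:4]#[C:2]Br`. Everything else stays as it is. Which bonds must form? Two of them, C8-C2 and O5-C4, and the product then holds a ring of five atoms.

So where does the change sit? Directly on C2, an atom that takes on a new bond. What does that do to the barrier, and what does it do to each new bond at the transition state?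

Let's settle the energies to begin with: unless something else is named, an energy here is an electronic energy at ωB97M-V/def2-TZVP on geometries from B3LYP-D3(BJ)/def2-SVP in the gas phase, and a barrier is counted from the separated molecules. In the calculation, going from the methylthio member to the bromo member raises the barrier in electronic energy above the separated molecules at ωB97M-V/def2-TZVP//B3LYP-D3(BJ)/def2-SVP in the gas phase by 1.8 kcal/mol, from 16.8 kcal/mol to 18.6 kcal/mol.

Now look at the two transition states, where in each member the reacting atoms form a ring of five atoms. By bond order is meant the Wiberg bond order in the IAO basis, at B3LYP-D3(BJ)/def2-SVP. The varied group stands on C2. The next bond to ask about is C8-C2. Then comes O5-C4, at the carbon that carries the hydrogen. How do these two stand with methylthio on C2? Here O5-C4 and C8-C2 are about equally far along at the transition state of the methylthio member. And with bromo on C2? The calculation has it that at the transition state of the bromo member, C8-C2 and O5-C4 are about equally far along. Set the two members side by side, and the two members are about the same in the mean share of their change in bond order that the two forming bonds have made, the share of its change in bond order that C8-C2 has made and the share of its change in bond order that O5-C4 has made, all at the transition state.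

Where on the path do these structures stand? The transition state is early in both members. How evenly do the bonds change? The optimised structures show a synchronicity of 0.94 at the transition state of the methylthio member and a synchronicity of 0.99 at the transition state of the bromo member.

Where does the step end? It ends at the ring product, and by the calculation the reaction energy in electronic energy between the separate, relaxed molecules of the two sides at ωB97M-V/def2-TZVP//B3LYP-D3(BJ)/def2-SVP in the gas phase for the bromo member, -57.0 kcal/mol, is lower than that for the methylthio member, -53.6 kcal/mol.

One more pair of numbers closes the case, to set beside the barriers you met earlier: the calculation also has it that the barrier in electronic energy above the separated molecules at B3LYP-D3(BJ)/def2-SVP in the gas phase for the methylthio member, 6.8 kcal/mol, is lower than that for the bromo member, 8.8 kcal/mol.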